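Let us stand at the reactant end of the path, where every bond is still as drawn, and put the step on the board: `C[C@@:6]1(c2ccccc2F)[CH:3]=[CH:9][O:8]1>>C/[C:6](c1ccccc1F)=[CH:3]/[CH:9]=[O:8]`. As drawn, from left to right, this step is a four-electron ring opening of a 2H-oxete.

We read the left side with care. The reactant holds a four-membered ring. Going round it we meet C6, C3, C9 and O8, and then we are back at C6. C6 is the saturated ring carbon: it carries a methyl group and a fluorophenyl group whose fluorine stands next to the point of attachment, and it is bonded to C3 and to O8. C3 and C9 each carry one hydrogen and share the double bond of the ring. O8 joins C9 to C6 by two single bonds. The drawing marks C6 as a stereocentre.

Now the right side. The ring is gone. An open chain runs from C6 through C3 and C9 to O8, and O8 ends it as a carbonyl oxygen on C9. C6 keeps its methyl group and its fluorophenyl group.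

Setting the two sides against each other, we can list the changes. O8-C6 breaks. C3-C6 rises to a double bond. O8-C9 rises to a double bond. C9-C3 drops to a single bond. That makes four bonds in play, and one of them is lost outright.

What is open? Where along the path does the transition state lie? How high does it stand? How far has O8-C6 gone when the molecule is there? In how many stages do the bonds change? And how does the product end stand against the reactant end?

We need two conventions on the board. Barriers are counted from the minimum at the reactant end of the path; unless something else is named they are given in electronic energy, in the gas phase, at B3LYP-D3(BJ)/def2-SVP. Bond orders are Wiberg bond orders in the IAO basis.

Now we walk along the path from the reactant end, keeping our eye on O8-C6, the bond that breaks. 3% into the stretch of the path in which the bonds change, the electronic energy at B3LYP-D3(BJ)/def2-SVP in the gas phase stands at 11.1 kcal/mol above the minimum at the reactant end of the path; O8-C6 is 1.57 Å long (bond order 0.84).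

Our next stop is the top of the path. Where does it come? The transition state comes at 65% of the stretch of the path in which the bonds change. Judged by how far the bond changes have come, the transition state is central. And where along the stretch does O8-C6 reach its midpoint? O8-C6 is half changed at 60% of the stretch of the path in which the bonds change. In how many stages do the bonds go? Along the path the bonds change in one stage.

How high is the top? The calculation gives a barrier of 26.4 kcal/mol in electronic energy above the minimum at the reactant end of the path at B3LYP-D3(BJ)/def2-SVP in the gas phase. Right beside it we write a barrier of 30.9 kcal/mol in electronic energy above the minimum at the reactant end of the path at ωB97M-V/def2-TZVP//B3LYP-D3(BJ)/def2-SVP in the gas phase.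

Now the molecule at the top itself. The ring bond O8-C6 is the one to read again. 65% into the stretch of the path in which the bonds change, the electronic energy at B3LYP-D3(BJ)/def2-SVP in the gas phase stands at 26.4 kcal/mol above the minimum at the reactant end of the path; O8-C6 is 2.06 Å long (bond order 0.43).

The point at 65% of that stretch is not the path's end: its energy stands 51.8 kcal/mol above the minimum at the product end of the path. The step as drawn carries a -25.4 kcal/mol reaction energy in electronic energy between the minima at the two ends of the path at B3LYP-D3(BJ)/def2-SVP in the gas phase.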